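`C1C[N+:5]([O-:7])=[CH:8]C1.c1coc([C:1]#[CH:4])n1>>c1coc([C:1]2=[CH:4][O:7][N:5]3CCC[C@@H:8]32)n1`

`C1C[N+:5]([O-:7])=[CH:8]C1.N#CC[C:1]#[CH:4]>>N#CC[C:1]1=[CH:4][O:7][N:5]2CCC[C@@H:8]21`

The two reactions shown share their class: either one, taken from left to right as drawn, is a 1,3-dipolar cycloaddition of a nitrone to an alkyne. The oxazol-2-yl member and the cyanomethyl member share one molecule on the left-hand side: a five-membered ring of N5, C8 and three methylene carbons, in which N5 carries a positive formal charge, a double bond to C8 and a single bond to O7, and O7 carries a negative formal charge. The second molecule on that side is a terminal alkyne with the triple bond C1-C4; C4 bears a hydrogen, and C1 bears the group that differs. The right-hand side of each reaction is one molecule without formal charges. Two new bonds, C8-C1 and O7-C4, close a five-membered ring of C1, C4, O7, N5 and C8, which shares the C8-N5 bond with the ring of the left-hand side. C8-N5 drops to a single bond, and C1-C4 is a double bond on the right-hand side. No bond between labelled atoms is gone. The group on C1 is the one change between the members. In the oxazol-2-yl member it is an oxazole ring, joined through the carbon between its ring oxygen and ring nitrogen; in the cyanomethyl member it is a methylene carbon bearing a cyano group, which stands one atom further off. On both sides of each reaction the group sits on C1, an atom whose bonds change.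

Right-hand side less left-hand side, taken between the separate, relaxed molecules of the two sides: that is either member's reaction energy; neither the kind of energy nor the level changes: each number is an electronic reaction energy at B3LYP-D3(BJ)/def2-SVP; lower means further towards the negative; at 1.0 kcal/mol or less apart, two reaction energies are too close to call; the four numbers rest on the structures optimised in the gas phase. The reaction energies in the gas phase are -57.2 kcal/mol (the oxazol-2-yl member) and -52.4 kcal/mol (the cyanomethyl member); the oxazol-2-yl member's reaction energy is the lower of the two, by 4.8 kcal/mol. In a conductor-like polarizable continuum model of toluene the reaction energy of the oxazol-2-yl member is -54.0 kcal/mol and that of the cyanomethyl member -49.4 kcal/mol; the oxazol-2-yl member's reaction energy is the lower of the two, by 4.6 kcal/mol. On paper, the cyanomethyl member's reaction forwards and the oxazol-2-yl member's backwards add up to an exchange, whose energy is the cyanomethyl member's reaction energy less the oxazol-2-yl member's. As the medium changes, the oxazol-2-yl member's reaction energy shifts by +3.2 kcal/mol, the cyanomethyl member's by +3.0 kcal/mol: the difference goes from +4.8 kcal/mol to +4.6 kcal/mol, a change of 0.2 kcal/mol. For this class the count runs over 301 pairs, which draw on 307 reactions: one reaction energy shifts by 2.9 kcal/mol and a pair's difference by 0.2 kcal/mol (median sizes); in eight pairs out of ten the difference changes by 0.5 kcal/mol at most; a lower member can be named in the gas phase in 193 pairs: in the conductor-like model of toluene the same member is lower in 183, the other in none, and the call is too close in 10; this pair is part of that count. Given a further pair from this class, take the difference in the conductor-like model of toluene to be its value in the gas phase: within 0.5 kcal/mol of that value eight times out of ten; of the 193 ranked pairs the ranking survives in 183; the 0.2 kcal/mol of a difference compares with 2.9 kcal/mol for a reaction energy on its own: at least double; agreement between the two settings is counted; the accuracy of the continuum model is a separate matter. Held against that rule, this pair's difference changes by 0.2 kcal/mol, within the rule's 0.5 kcal/mol; and the oxazol-2-yl member keeps the lower reaction energy from the gas phase to the conductor-like model of toluene.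

How often such an estimate holds was counted on some computed cases of the class; for further cases it may hold less often.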